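The 2-pyridyl member, as drawn: `O=[C:5]1[O:8][CH2:3][CH:1]=[CH:2][C@H:4]1c1ccccn1>>O=[C:5]=[O:8].c1ccc(/[CH:4]=[CH:2]/[CH:1]=[CH2:3])nc1`. The benzyl member, as drawn: `O=[C:5]1[O:8][CH2:3][CH:1]=[CH:2][C@@H:4]1Cc1ccccc1>>O=[C:5]=[O:8].c1ccc(C/[CH:4]=[CH:2]/[CH:1]=[CH2:3])cc1`. Taken from left to right as drawn, the one reaction is a retro-hetero-Diels-Alder loss of carbon dioxide from a 3,6-dihydro-2-pyranone to a diene and so is the other.

Common to the 2-pyridyl member and the benzyl member: the left-hand side is one molecule, a six-membered ring with one ring oxygen and a carbonyl carbon. The right-hand side is two molecules, carbon dioxide and an open-chain diene. The bond changes are identical in both. C4-C5 breaks and C3-O8 breaks. C5 and O8 belong to the carbon dioxide, where C5-O8 rises to a double bond. Along the chain C4, C2, C1, C3, the bond C4-C2 rises to a double bond, C1-C3 rises to a double bond, and C2-C1 drops to a single bond.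

The one changed group stands on C4. In the 2-pyridyl member it is a pyridine ring, joined to C4 through the ring carbon next to nitrogen. In the benzyl member it is a methylene carrying a phenyl ring: the methylene carbon is bonded to C4, and the phenyl ring is one carbon removed from it. On the left-hand side, C4 is the ring carbon in the breaking bond C4-C5. On the right-hand side, C4 is a diene terminus. Either way, the group sits on an atom whose bonds change.

Two reaction energies within 1.0 kcal/mol of each other are too close to call; otherwise the more negative one is named as the lower; what is compared throughout is the electronic reaction energy in the gas phase; the structures of reactants and products were optimised once, at B3LYP-D3(BJ)/def2-SVP, and both levels use them; right-hand side less left-hand side, taken between the separate, relaxed molecules of the two sides: that is either member's reaction energy. At B3LYP-D3(BJ)/def2-SVP, -4.7 kcal/mol is computed as the reaction energy of the 2-pyridyl member, 0.2 kcal/mol as that of the benzyl member; the 2-pyridyl member's reaction energy is the lower of the two, by 4.9 kcal/mol. The 2-pyridyl member has a reaction energy of -11.0 kcal/mol at B3LYP-D3(BJ)/def2-TZVP, the benzyl member one of -6.4 kcal/mol: the 2-pyridyl member is lower in reaction energy by 4.6 kcal/mol. The difference, the benzyl member's reaction energy less the 2-pyridyl member's, is itself a reaction energy: that of a formal exchange, the benzyl member's reaction run forwards and the 2-pyridyl member's run backwards. Between B3LYP-D3(BJ)/def2-SVP and B3LYP-D3(BJ)/def2-TZVP the shifts in reaction energy are -6.3 kcal/mol for the 2-pyridyl member, -6.6 kcal/mol for the benzyl member; with its sign, the difference is +4.9 kcal/mol before and +4.6 kcal/mol after the change, 0.3 kcal/mol apart. The count for this class covers 387 pairs built from 306 reactions: this change of level shifts a reaction energy by 6.6 kcal/mol and the difference within a pair by 0.3 kcal/mol, median sizes; in eight pairs out of ten the difference changes by at most 0.8 kcal/mol; for the 285 pairs that can be ranked at B3LYP-D3(BJ)/def2-SVP, the ranking at B3LYP-D3(BJ)/def2-TZVP is the same in 259, reversed in none and too close to call in 26; this pair was itself counted. If a further pair from the class is to be judged, carry the difference at B3LYP-D3(BJ)/def2-SVP over unchanged; eight times out of ten the difference at B3LYP-D3(BJ)/def2-TZVP lies within 0.8 kcal/mol of that; the ranking is kept in 259 of 285 ranked pairs; single reaction energies are shifted at least twice as much, 6.6 kcal/mol against 0.3 kcal/mol in the median; what is measured is the change of level, not the error of either level. The rule, applied to this pair, misses by 0.3 kcal/mol, within the 0.8 kcal/mol allowed; at B3LYP-D3(BJ)/def2-SVP as at B3LYP-D3(BJ)/def2-TZVP, the lower reaction energy belongs to the 2-pyridyl member.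

How often such an estimate holds was counted on some computed cases of the class; for further cases it may hold less often.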